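The forecaster's first thought on seeing the drawing went to its two carbon-sulfur bonds. The step as drawn runs `C[C:7]1=[CH:6][CH:4]=[CH:1][CH2:5][S:9](=O)(=O)[CH2:3]1>>C[C:7](/[CH:6]=[CH:4]\[CH:1]=[CH2:5])=[CH2:3].O=[S:9]=O`. The step drawn here, read from left to right, is a cheletropic loss of sulfur dioxide from a 2,7-dihydrothiepine 1,1-dioxide to a hexa-1,3,5-triene whose middle double bond is cis along the chain.

Start with what the drawing itself shows. The ring holds seven atoms: S9, then C3, C7, C6, C4, C1 and C5 in turn. Sulfur carries two oxygens and sits between the two methylene carbons, C3 and C5. C7 bears the methyl group, and the ring has its double bonds at C6-C7 and C1-C4. Going across the arrow, C5-S9 and C3-S9 break. C5-C1, C4-C6 and C7-C3 rise to double bonds, while C1-C4 and C6-C7 drop to single bonds. What remains is an open carbon chain with C3 and C5 as its two ends, the methyl group still on C7, and sulfur dioxide as the second fragment.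

The forecaster reasoned that both carbon-sulfur bonds would break in one event. It pictured the developing p orbitals on C3 and C5 joining a six-electron pi system. The forecaster argued, mistakenly, that this electron count would make the loss orbital-allowed; the pair that leaves on sulfur counts too, so a linear cheletropic loss is allowed only if it is conrotatory. It thought that sulfur dioxide would be a very stable molecule to leave behind, and it reasoned that the entropy gain from two fragments should lower the free energy barrier. The barrier was expected to come out clearly below what a saturated sulfone would need. Turning to the two bonds, the forecaster reasoned that the methyl group on C7 should help any partial positive or radical character at C3, which is probably mistaken, since C7, as the middle carbon of the allyl unit that starts at C3, would share little of that character. It concluded that C3-S9 would be the longer bond at the transition state, with C5-S9 close to it. The forecaster judged that the transition state would be central.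

Now for the structures the calculation actually optimises. It starts from C5-S9 at 1.85 Å at the reactant end of the path and C3-S9 at 1.83 Å. The saddle point on the road to the two fragments has a single imaginary frequency of 249i cm-1. There the ring opens to C5-S9 at 2.57 Å at the transition state. The forecast of 2.32 Å for C5-S9 was 0.25 Å too short. The other end of the sulfur stands at C3-S9 at 2.14 Å. The forecast of 2.40 Å for C3-S9 was 0.26 Å too long. The motion across the saddle point divides up plainly: C5-S9 makes up 40% of the stretching of the two breaking bonds in the imaginary mode, and C3-S9 makes up 60% of the stretching of the two breaking bonds in the imaginary mode.

Lengths tell a chemist only part of what is going on, so bond orders come next. By bond order is meant the Wiberg bond order in the IAO basis, by charge the IAO charge, at B3LYP-D3(BJ)/def2-SVP. The bond order of C5-S9 at the transition state, 0.18, is smaller than that of C3-S9, 0.42. Along the carbon chain the same structure has C5-C1 with a bond order of 1.61 at the transition state, C4-C6 with a bond order of 1.52 and C7-C3 with a bond order of 1.35. Beside these stand C1-C4 with a bond order of 1.30 and C6-C7 with a bond order of 1.33. The sulfur starts with 1.91 e on S9 at the reactant end of the path and comes to 1.47 e on S9 at the transition state.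

How far has each breaking bond come on its way? C5-S9 has covered 76% of the way to its product bond order, while C3-S9 has covered 46% of the way to its product bond order. The two breaking bonds have made 61% of their change in bond order on average. The blind forecast that the transition state would be central does not hold: the saddle point is late. The path runs in one stage, with a synchronicity of 0.76 at the transition state.

That leaves the energy of the whole step, which is what decides how hot a chemist has to think. Unless something else is named, an energy here is a free energy (low modes after Grimme, 1 M) at M06-2X/def2-TZVP on geometries from B3LYP-D3(BJ)/def2-SVP in the gas phase, and a barrier is counted from the minimum at the reactant end of the path. The balance between ring and fragments is a reaction energy of 17.2 kcal/mol in free energy (low modes after Grimme, 1 M) between the minima at the two ends of the path at M06-2X/def2-TZVP//B3LYP-D3(BJ)/def2-SVP in the gas phase. The climb to the saddle point comes to a 31.5 kcal/mol barrier in free energy (low modes after Grimme, 1 M) above the minimum at the reactant end of the path at M06-2X/def2-TZVP//B3LYP-D3(BJ)/def2-SVP in the gas phase. The blind forecast of 26.0 kcal/mol for the barrier in free energy (low modes after Grimme, 1 M) above the minimum at the reactant end of the path at M06-2X/def2-TZVP//B3LYP-D3(BJ)/def2-SVP in the gas phase was 5.5 kcal/mol too low.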